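Given `[CH:4]#[N+:1][CH2-:3].COC(=O)OC[C:7]#[CH:8]>>COC(=O)OC[C:7]1=[CH:8][CH:4]=[N:1][CH2:3]1`, which bonds must be made, and how far does the barrier of this step depend on the kind of calculation? The step drawn here, read from left to right, is a 1,3-dipolar cycloaddition of a nitrile ylide to an alkyne. Two bonds have to be made, C4-C8 and C3-C7, and none is drawn as broken. The ylide `[CH:4]#[N+:1][CH2-:3]` is a chain of three heavy atoms: C4 carries one hydrogen and is triply bonded to N1, which bears the positive formal charge, and N1 is singly bonded to C3, a methylene carbon with the negative formal charge. The alkyne `[CH:8]#[C:7]COC(=O)OC` is a terminal one: C8 carries one hydrogen, and C7 carries a methylene group whose oxygen belongs to a methyl carbonate. The product `COC(=O)OC[C:7]1=[CH:8][CH:4]=[N:1][CH2:3]1` holds a new five-membered ring of C7, C8, C4, N1 and C3, and it bears no formal charges: C8-C7 is drawn double, the triple bond at N1 has become a double bond to C4, and C3 is a ring methylene. The geometries come from B3LYP-D3(BJ)/def2-SVP; the barriers, electronic energies in the gas phase, count from the separated molecules. Between B3LYP-D3(BJ)/def2-SVP and ωB97M-V/def2-TZVP this step's barrier moves by +2.4 kcal/mol: from 4.4 kcal/mol to 6.8 kcal/mol. The 143 steps of its class computed alike show +2.8 kcal/mol in the median for that change, eight of ten between +2.2 kcal/mol and +3.5 kcal/mol: this step lies inside that span. For a next step computed alike expect the barrier at ωB97M-V/def2-TZVP within 0.7 kcal/mol of its barrier at B3LYP-D3(BJ)/def2-SVP plus the class's median: eight of ten or more of the counted steps lay inside. If nothing is added, this step's barrier at B3LYP-D3(BJ)/def2-SVP is 2.4 kcal/mol off the one at ωB97M-V/def2-TZVP; the sum with the median, 7.2 kcal/mol, is 0.4 kcal/mol off, within the allowance. The 143 steps counted include this step.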